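`C/C(=[C-:7]\N)[N+:2](C)(C)[CH3:9]`

Take the bonds to be made and broken among C7, C9 and N2, and read them from the reaction as drawn: `C/C(=[C-:7]\N)[N+:2](C)(C)[CH3:9]>>C/C(=[C:7](\N)[CH3:9])[N:2](C)C`. Sorted by what happens to the bonds, this step stands with steps that start from one molecule, from a public data set, recomputed alike, in which likewise a carbon-carbon bond forms and a carbon-nitrogen bond breaks. The sorting looks at the changing bonds and at which of them share an atom, at nothing beyond in the molecule; the members hold up to 10 non-hydrogen atoms. What are you looking at on the left? You have one molecule with a carbon-carbon double bond and two formal charges of opposite sign. C7 is one end of that double bond: it carries the formal negative charge, bears an amino group and has no hydrogen. The other alkene carbon bears a methyl group and N2. N2 carries the formal positive charge and bears three methyl groups, and one of these is C9. C9 is a methyl carbon, bonded to N2 and to three hydrogens. Which atoms lie between N2 and C7? You find one atom, that alkene carbon. Where does C9 end up? It ends up on C7: C9-C7 forms and C9-N2 breaks, in the same step. What is new in the product? C7 now bears a methyl group beside its amino group, N2 is a neutral amine nitrogen with two methyl groups, and both formal charges are gone. On geometries from B3LYP-D3(BJ)/def2-SVP throughout: electronic energies in the gas phase, with barriers from the minimum at the reactant end of the path. This step's barrier is 30.3 kcal/mol at B3LYP/def2-SVP and 30.8 kcal/mol at B3LYP-D3(BJ)/def2-SVP: it moves by +0.5 kcal/mol. Of its class 155 steps are computed alike: for them that move has a median of +0.3 kcal/mol, and eight of ten lie between -0.3 kcal/mol and +0.8 kcal/mol: this step lies inside that span. The class's median move is small, +0.3 kcal/mol, so it is the allowance that counts; take the barrier at B3LYP/def2-SVP of a next step computed alike and add the median of its class; the barrier at B3LYP-D3(BJ)/def2-SVP should lie within 0.6 kcal/mol of that: in the class itself that held for eight of ten or more of the steps. If nothing is added, this step's barrier at B3LYP/def2-SVP is 0.5 kcal/mol off the one at B3LYP-D3(BJ)/def2-SVP; with the median added the sum reads 30.6 kcal/mol and misses by 0.2 kcal/mol: within the allowance. This step belongs to the 155 steps counted.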